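The 2-furyl member: `C[C:3]1=[CH:4][CH:5]=[C:7](c2ccco2)[CH2:1][S:2](=O)(=O)[CH2:9]1>>C[C:3](/[CH:4]=[CH:5]\[C:7](c1ccco1)=[CH2:1])=[CH2:9].O=[S:2]=O`. The 3,5-difluorophenyl member: `C[C:3]1=[CH:4][CH:5]=[C:7](c2cc(F)cc(F)c2)[CH2:1][S:2](=O)(=O)[CH2:9]1>>C[C:3](/[CH:4]=[CH:5]\[C:7](c1cc(F)cc(F)c1)=[CH2:1])=[CH2:9].O=[S:2]=O`.

As drawn, from left to right, either reaction is a cheletropic loss of sulfur dioxide from a 2,7-dihydrothiepine 1,1-dioxide to a hexa-1,3,5-triene whose middle double bond is cis along the chain.

The single change between the two structures is the group on C7: in the 2-furyl member it is a five-membered ring containing one oxygen, attached through the carbon next to that oxygen, and in the 3,5-difluorophenyl member it is a benzene ring with a fluorine on each of the two meta positions. The rest of the drawing is the same in both. Each reactant is a seven-membered ring of six carbons and one sulfur. Going round it, S2 is bonded to C1, C1 to C7, C7 to C5, C5 to C4, C4 to C3, C3 to C9, and C9 back to S2. The sulfur carries two doubly bonded oxygens, and C3 carries a methyl group. In both reactions two bonds break, C1-S2 and C9-S2, and S2 leaves the carbon skeleton. C1-C7, C5-C4 and C3-C9 each rise to a double bond, while C7-C5 and C4-C3 each drop to a single bond. The varied group stands on C7, which is next to C1, an atom at which a bond breaks. The products are sulfur dioxide, made up of S2 and its two oxygens, and an open-chain triene with C1 and C9 as its terminal methylene carbons.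

A barrier means, for both members, the height above the reactant at its lowest located minimum; the energies at both levels rest on the geometries optimised at B3LYP-D3(BJ)/def2-SVP; a gap is called only where it is larger than 1.0 kcal/mol; the kind of energy and the medium stay the same throughout: electronic energy, in the gas phase.

At B3LYP/def2-SVP the barrier is 19.6 kcal/mol for the 2-furyl member and 21.0 kcal/mol for the 3,5-difluorophenyl member; the 2-furyl member's is the lower by 1.4 kcal/mol.

At B3LYP-D3(BJ)/def2-SVP, the 2-furyl member has a barrier of 20.5 kcal/mol and the 3,5-difluorophenyl member one of 22.7 kcal/mol; the 2-furyl member's is the lower by 2.2 kcal/mol.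

Between B3LYP/def2-SVP and B3LYP-D3(BJ)/def2-SVP the two barriers move by +0.9 kcal/mol (the 2-furyl member) and +1.7 kcal/mol (the 3,5-difluorophenyl member); the 3,5-difluorophenyl member's barrier less the 2-furyl member's makes a gap of +1.4 kcal/mol before the change and of +2.2 kcal/mol after, a move of 0.8 kcal/mol.

Over 128 counted pairs, made of 92 reactions of this class, by size, the median move is 1.6 kcal/mol for a barrier and 0.2 kcal/mol for a gap, and eight gaps of ten move by 0.7 kcal/mol or less; the order that is called at B3LYP/def2-SVP, in 60 pairs, stands at B3LYP-D3(BJ)/def2-SVP in 59, is turned round in none and is too close to call in 1; this pair is among those counted.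

If a further pair of this class is in question, the gap at B3LYP/def2-SVP carries over to B3LYP-D3(BJ)/def2-SVP as it is, within 0.7 kcal/mol in eight cases of ten; a single barrier is another matter: its median move, 1.6 kcal/mol, is at least twice the gap's, 0.2 kcal/mol; what is counted is how the change of level carries through a pair, not the error of either level.

Worked on this pair: a move of 0.8 kcal/mol, beyond the 0.7 kcal/mol that eight of ten keep; the 2-furyl member has the lower barrier at B3LYP/def2-SVP and at B3LYP-D3(BJ)/def2-SVP alike: the order holds.

How often such an estimate holds was counted on some computed cases of the class; for further cases it may hold less often.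

The barriers are better taken from ωB97M-V/def2-TZVP, which on the same geometries gives 37.7 kcal/mol for the 2-furyl member and 38.5 kcal/mol for the 3,5-difluorophenyl member. By those values the two barriers are too close to rank.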